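`C/[CH:7]=[CH:1]/[CH:6]=[CH2:5].C=C[CH:3]=[O:2]`

Student: If the methyl group on C7 of the diene is swapped for an acetoxy group, what becomes of the step with `C=CC=O`?

Tutor: One group changes and nothing else. The methyl member starts from the diene `[CH2:5]=[CH:6]/[CH:1]=[CH:7]/C`, and the acetoxy member starts from the diene `[CH2:5]=[CH:6]/[CH:1]=[CH:7]/OC(C)=O`, with the new group on the same atom, C7. Here are both reactions with their atoms labelled: `C/[CH:7]=[CH:1]/[CH:6]=[CH2:5].C=C[CH:3]=[O:2]>>C=C[C@@H:3]1[CH2:5][CH:6]=[CH:1][C@H:7](C)[O:2]1` and `CC(=O)O/[CH:7]=[CH:1]/[CH:6]=[CH2:5].C=C[CH:3]=[O:2]>>C=C[C@H:3]1[CH2:5][CH:6]=[CH:1][C@@H:7](OC(C)=O)[O:2]1`.

Now read the bonds off the drawings. C7-O2 forms and C5-C3 forms, and a six-membered ring closes. C6-C1 rises to a double bond, while C5-C6, C1-C7 and C3-O2 each drop to a single bond. The group therefore sits directly on an atom that gains a bond.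

That leaves several open questions. How high is the barrier in each member? What do the two new bonds look like at each transition state? How evenly do they change? Where does each step end?

Start with the energies. The level is ωB97M-V/def2-TZVP//B3LYP-D3(BJ)/def2-SVP in the gas phase and the energies are given in electronic energy, unless something else is named; a barrier is counted from the separated molecules. In the calculation, from the methyl member to the acetoxy member the barrier in electronic energy above the separated molecules at ωB97M-V/def2-TZVP//B3LYP-D3(BJ)/def2-SVP in the gas phase goes down by 2.0 kcal/mol, from 24.6 kcal/mol to 22.6 kcal/mol.

Next come the transition states. In each member the reacting atoms form a ring of six atoms, and the shape is endo. Take C7-O2, on the atom that carries the group, and then C5-C3. To compare how far these bonds have come, note that the bond orders are of Wiberg's kind, in the IAO basis, at B3LYP-D3(BJ)/def2-SVP. For these two bonds, the two members are about the same in the C5-C3 distance, the C7-O2 distance and the mean share of their change in bond order that the two forming bonds have made, all at the transition state. As for the position along the path, the transition state is central in both members.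

How evenly do the bonds change? Here, the synchronicity at the transition state of the methyl member, 0.91, is larger than that at the transition state of the acetoxy member, 0.85.

Where does each step end? Comparing the two sides of each reaction, the reaction energy in electronic energy between the separate, relaxed molecules of the two sides at ωB97M-V/def2-TZVP//B3LYP-D3(BJ)/def2-SVP in the gas phase for the methyl member, -25.5 kcal/mol, is higher than that for the acetoxy member, -27.8 kcal/mol.

Finally, place a second pair of barriers beside the pair you have already seen: the barrier in electronic energy above the separated molecules at B3LYP-D3(BJ)/def2-SVP in the gas phase for the methyl member, 20.0 kcal/mol, is higher than that for the acetoxy member, 18.3 kcal/mol.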